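The first thought on seeing `C[C:8](C)=[C:1](N)[CH:3]=[C:4](N)N>>C[C:8]1(C)[C:1](N)=[CH:3][C:4]1(N)N` is of a chain closing on itself. C8 and C4 are the two ends of the conjugated chain C8, C1, C3, C4, so joining them gives a four-membered ring. C4-C8 forms, C1-C8 drops to a single bond, C1-C3 rises to a double bond and C4-C3 drops to a single bond. C4 carries two amino groups, C8 carries two methyl groups, and C1 carries one amino group.

The forecaster pictured a thermally allowed electrocyclic closure of a diene, with the two ends twisting in the same sense so that their orbitals could overlap. It expected such a closure to be demanding because a four-membered ring would be built at the expense of a conjugated open chain. The forecaster reasoned that the substituents would make the case worse. It argued that C4 would become a saturated ring carbon and would lose the conjugation of its two amino groups. It reasoned that only the amino group on C1 would stay attached to the surviving double bond. The new bond would have to join two fully substituted carbons. The forecaster assumed that the amino groups on C4 would soften the twisting motion somewhat, but it judged the lost conjugation to weigh more. The forecaster concluded that the transition state should lie late along the path, with the forming bond already fairly short. It guessed one value for the barrier and one for that bond.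

How high the climb is comes next. Unless something else is named, an energy here is an electronic energy at ωB97M-V/def2-TZVP on geometries from B3LYP-D3(BJ)/def2-SVP in the gas phase, and a barrier is counted from the minimum at the reactant end of the path. The calculation gives a 41.8 kcal/mol barrier in electronic energy above the minimum at the reactant end of the path at ωB97M-V/def2-TZVP//B3LYP-D3(BJ)/def2-SVP in the gas phase. The blind forecast of 40.0 kcal/mol for the barrier in electronic energy above the minimum at the reactant end of the path at ωB97M-V/def2-TZVP//B3LYP-D3(BJ)/def2-SVP in the gas phase lies 1.8 kcal/mol under the calculated value and counts as a hit. Across the whole step the energy balance comes to a reaction energy of 15.3 kcal/mol in electronic energy between the minima at the two ends of the path at ωB97M-V/def2-TZVP//B3LYP-D3(BJ)/def2-SVP in the gas phase.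

How long is the forming bond at the top of the path? The optimised structure has a C4-C8 distance of 2.24 Å at the transition state. The forecast of 2.12 Å for C4-C8 is 0.12 Å shorter than the calculated value and counts as a hit. The path ends with a C4-C8 distance of 1.64 Å at the product end of the path.

Charges and bond orders come next. By bond order is meant the Wiberg bond order in the IAO basis, by charge the IAO charge, at B3LYP-D3(BJ)/def2-SVP. One end of the chain appears as C8 with a charge of -0.09 e at the reactant end of the path and as C8 with a charge of -0.11 e at the transition state. The other end appears as C4 with a charge of 0.24 e at the reactant end of the path and as C4 with a charge of 0.26 e at the transition state. Along the chain the calculation places a bond order of 1.20 for C1-C8, a bond order of 1.50 for C1-C3 and a bond order of 1.15 for C4-C3. The new bond stands at a bond order of 0.40 for C4-C8, and C4-C8 stands at 44% of its change in bond order. Along the path the bonds change in one stage. The last question is where the saddle point lies along the path. The blind forecast that the transition state would be late does not hold: this is a central transition state.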